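The frontier orbitals of the two molecules in `CCC/[CH:8]=[N+:7]1\CCC(=O)[N-:6]1.[CH2:1]=[O:9]>>CCC[C@@H:8]1[N:7]2CCC(=O)[N:6]2[O:9][CH2:1]1` open the analysis. Here partner A is `CCC/[CH:8]=[N+:7]1\CCC(=O)[N-:6]1`, which bears N6, N7 and C8, and partner B is `[CH2:1]=[O:9]`, which bears C1 and O9. The calculation places the HOMO of partner A at -5.8 eV at B3LYP-D3(BJ)/def2-SVP and the LUMO of partner A at -1.4 eV at B3LYP-D3(BJ)/def2-SVP. Partner B has the HOMO of partner B at -7.4 eV at B3LYP-D3(BJ)/def2-SVP and the LUMO of partner B at -1.3 eV at B3LYP-D3(BJ)/def2-SVP. Which pairing of a filled with an empty orbital lies closer in energy? The gap from the HOMO of partner B to the LUMO of partner A at B3LYP-D3(BJ)/def2-SVP, 6.0 eV, is larger than the gap from the HOMO of partner A to the LUMO of partner B at B3LYP-D3(BJ)/def2-SVP, 4.6 eV.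

As drawn, from left to right, this step is a 1,3-dipolar cycloaddition of an azomethine imine to a carbonyl group. This way round is one of two ways in which these two partners could add; calculation alone does not settle which way such partners take in an experiment.

Partner A contains a five-membered ring that holds two adjacent nitrogen atoms and a carbonyl group. N7 carries a formal positive charge, and N6, bonded to the carbonyl carbon of the ring, carries a formal negative charge. C8 is double-bonded to N7 and bears a propyl chain and one hydrogen. In partner B, C1 bears two hydrogens and is double-bonded to O9. Two bonds form, C8-C1 and N6-O9, and these close a new ring through N7. In the same step, C8-N7 drops to a single bond, and C1-O9 drops to a single bond. Which of the new bonds comes first? Does the path pass through an intermediate? Where between the two ends does the saddle point lie, and how high is it?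

The optimised transition state has C8-C1 at 1.77 Å and N6-O9 at 2.20 Å at the transition state. The product end has C8-C1 at 1.56 Å at the product end of the path and N6-O9 at 1.57 Å. How far has each bond come? Throughout, bond orders are Wiberg bond orders in the IAO basis and charges are IAO charges, at B3LYP-D3(BJ)/def2-SVP. The saddle point holds C8-C1 with a bond order of 0.65 at the transition state and N6-O9 with a bond order of 0.28, and the two bonds drawn double in the reactants stand at C8-N7 with a bond order of 1.13 and C1-O9 with a bond order of 1.38. C8-C1 has covered 69% of the way to its product bond order, and N6-O9 has covered 35% of the way to its product bond order. As for the sequence, along the path C8-C1 changes before N6-O9, and the path runs in one stage. The two forming bonds have made 52% of their change in bond order on average at the transition state, and the saddle point is central.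

What happens to the charge on the two atoms of the forming link between the partners? The reactant end has N6 with a charge of -0.37 e at the reactant end of the path and O9 with a charge of -0.38 e. The saddle point has N6 with a charge of -0.17 e at the transition state and O9 with a charge of -0.48 e.

What does it cost to bend each partner into its transition-state shape, and what does their contact return? Unless something else is named, barriers are counted from the separated molecules and given in electronic energy, in the gas phase, at M06-2X/def2-TZVP//B3LYP-D3(BJ)/def2-SVP. The electronic distortion energy of partner A at B3LYP-D3(BJ)/def2-SVP in the gas phase, 24.4 kcal/mol, is larger than that of partner B, 18.8 kcal/mol. The 24.4 kcal/mol of electronic energy to distort partner A, the 18.8 kcal/mol of electronic energy to distort partner B and the electronic interaction energy of -31.6 kcal/mol between them add up to the barrier of 11.6 kcal/mol in electronic energy above the separated molecules at B3LYP-D3(BJ)/def2-SVP in the gas phase. In the calculation, the climb to the saddle point comes out as a barrier of 18.0 kcal/mol at M06-2X/def2-TZVP//B3LYP-D3(BJ)/def2-SVP in the gas phase, in electronic energy, above the separated molecules. Where does the step end? Its two sides are separated by a 5.1 kcal/mol reaction energy at M06-2X/def2-TZVP//B3LYP-D3(BJ)/def2-SVP in the gas phase, in electronic energy, between the separate, relaxed molecules of the two sides.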